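How can one saddle point carry several different barriers?

The bonds to make in `O=C(C(F)(F)F)[C:1]#[N+:3][S-:2].[CH2:6]=[O:8]>>O=C(C(F)(F)F)[C:1]1=[N:3][S:2][CH2:6][O:8]1` are C1-O8 and S2-C6. No drawn bond breaks outright: O8-C6 drops to a single bond, and C1-N3, drawn triple on the left, stands double on the right. The product `O=C([C:1]1=[N:3][S:2][CH2:6][O:8]1)C(F)(F)F` holds a five-membered ring. The carbonyl group that bears the trifluoromethyl group stays on C1 on both sides of the arrow. As drawn, from left to right, this step is a 1,3-dipolar cycloaddition of a nitrile sulfide to a carbonyl group.

What is open is the height of the saddle point. How high is it in bare electronic energy? How far does the number move from one kind of energy to the next? And where does the count begin?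

We need terms for the first answer. What follows is electronic energy at ωB97M-V/def2-TZVP on geometries from B3LYP-D3(BJ)/def2-SVP in the gas phase wherever nothing else is named, with each barrier counted from the separated molecules. On those terms the step faces a barrier of 3.9 kcal/mol in electronic energy above the separated molecules at ωB97M-V/def2-TZVP//B3LYP-D3(BJ)/def2-SVP in the gas phase.

Now walk through the kinds of energy one at a time, keeping the separated molecules as the zero. Zero-point energy comes in first, and the step then has a barrier of 5.7 kcal/mol in electronic energy with zero-point energy above the separated molecules at ωB97M-V/def2-TZVP//B3LYP-D3(BJ)/def2-SVP in the gas phase. Enthalpy is the next kind, and here the step has a barrier of 4.7 kcal/mol in enthalpy above the separated molecules at ωB97M-V/def2-TZVP//B3LYP-D3(BJ)/def2-SVP in the gas phase.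

The free energy of activation is the difference in free energy between the saddle point and the starting state, the quantity that enters the rate constant in transition-state theory. In its harmonic form this quantity comes to a barrier of 17.6 kcal/mol in free energy (harmonic, 1 atm) above the separated molecules at ωB97M-V/def2-TZVP//B3LYP-D3(BJ)/def2-SVP in the gas phase. Swapping the treatment of the low modes brings us to a barrier of 17.4 kcal/mol in free energy (low modes after Grimme, 1 atm) above the separated molecules at ωB97M-V/def2-TZVP//B3LYP-D3(BJ)/def2-SVP in the gas phase. The standard state is the last thing to vary. The harmonic form then has a barrier of 15.7 kcal/mol in free energy (harmonic, 1 M) above the separated molecules at ωB97M-V/def2-TZVP//B3LYP-D3(BJ)/def2-SVP in the gas phase. The form with the swapped treatment has a barrier of 15.6 kcal/mol in free energy (low modes after Grimme, 1 M) above the separated molecules at ωB97M-V/def2-TZVP//B3LYP-D3(BJ)/def2-SVP in the gas phase.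

That leaves the starting point. Where else can a count begin? With the zero moved, the step has a barrier of 10.1 kcal/mol in electronic energy above the complex of the two partners at ωB97M-V/def2-TZVP//B3LYP-D3(BJ)/def2-SVP in the gas phase. The free-energy counterpart from the same zero is a barrier of 12.5 kcal/mol in free energy (low modes after Grimme, 1 M) above the complex of the two partners at ωB97M-V/def2-TZVP//B3LYP-D3(BJ)/def2-SVP in the gas phase.

Where does the step lead? The step ends with a reaction energy of -28.2 kcal/mol in electronic energy between the minima at the two ends of the path at B3LYP-D3(BJ)/def2-SVP in the gas phase. It also carries a reaction energy of -40.0 kcal/mol in electronic energy between the minima at the two ends of the path at ωB97M-V/def2-TZVP//B3LYP-D3(BJ)/def2-SVP in the gas phase.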